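Two bonds have to be made and two broken in `CCC[NH2+:3][BH3-:4].CC[C:1](C(F)F)=[O:2]>>CCC[NH:3][BH2:4].CC[C@@H:1](C(F)F)[OH:2]`: H3-O2 and H4-C1 form, H3-N3 and B4-H4 break. As drawn, from left to right, this step is a transfer of two hydrogens from an amine borane to a carbonyl group. In the amine borane `[BH3-:4][NH2+:3]CCC`, N3 carries the propyl chain, H3 and a second hydrogen, and is joined to B4, which carries H4 and two hydrogens besides; as drawn, N3 bears the formal positive charge and B4 the formal negative one. In the carbonyl compound `CC[C:1](=[O:2])C(F)F`, C1 carries an ethyl group and a difluoromethyl group and is double-bonded to O2. H4 has to pass from B4 to C1, and H3 from N3 to O2. H4 and H3 start on neighbouring atoms, B4 and N3, and end on neighbouring atoms, C1 and O2. C1-O2 drops to a single bond, and the drawn products are the alcohol `CC[C@H:1]([OH:2])C(F)F`, with the former H4 on C1 and the former H3 on O2, and `[BH2:4][NH:3]CCC`, in which N3 and B4 carry no formal charges.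

In what follows, bond orders are Wiberg bond orders in the IAO basis and charges are IAO charges. Unless something else is named, barriers are counted from the complex of the two partners and given in electronic energy, in the gas phase, at B3LYP-D3(BJ)/def2-SVP. How high is the barrier? The calculation gives a barrier that comes to 7.2 kcal/mol above the complex of the two partners, in electronic energy at B3LYP-D3(BJ)/def2-SVP in the gas phase. Beside it stands a barrier that comes to 11.4 kcal/mol above the complex of the two partners, in electronic energy at ωB97M-V/def2-TZVP//B3LYP-D3(BJ)/def2-SVP in the gas phase. Where does the transition state lie? The transition state lies at 40% of the stretch of the path in which the bonds change. The atoms to look at are H4 and H3, each with the bond it leaves and the bond it joins. In the calculation, 40% of the way along the stretch of the path in which the bonds change, the electronic energy at B3LYP-D3(BJ)/def2-SVP in the gas phase lies 7.2 kcal/mol above the complex of the two partners; H3-O2 measures 1.44 Å (bond order 0.24), H4-C1 measures 1.37 Å (0.43), H3-N3 measures 1.12 Å (0.65), B4-H4 measures 1.38 Å (0.49). How far have the four forming and breaking bonds come at the transition state? Early or late is judged here by the bond orders: on average the four forming and breaking bonds have come 36% of their way at the transition state (early under 40%, late over 60%), which makes it early; the place on the way, in per cent of the stretch, is a second measure. How do B4-H4 and H4-C1 stand at that saddle point? At the transition state, B4-H4 and H4-C1 are about equally far along. And H3-O2 and H3-N3? At the transition state, H3-O2 and H3-N3 are about equally far along. Do these two change together or one after the other along the path? Along the path H3-O2 and H3-N3 change together. Where do the four bonds reach half of their change, taking B4-H4 and H4-C1 to begin with? B4-H4 reaches half of its change at 41% of the stretch of the path in which the bonds change, and H4-C1 reaches half of its change at 42% of that stretch. Where do H3-O2 and H3-N3 reach it? H3-O2 reaches half of its change at 48% of that stretch, and H3-N3 reaches half of its change at 48% of that stretch. The path has a single stage.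

Attention now goes to H3-O2 and H4-C1, the two bonds that form. On the calculated path, 99% of the way along the stretch of the path in which the bonds change, the electronic energy at B3LYP-D3(BJ)/def2-SVP in the gas phase lies 12.1 kcal/mol below the complex of the two partners; H3-O2 measures 0.98 Å (bond order 0.79), H4-C1 measures 1.11 Å (0.86), H3-N3 measures 1.93 Å (0.07), B4-H4 measures 1.91 Å (0.07). The path goes on beyond the point at 99% of that stretch: the energy there is still 5.9 kcal/mol above the minimum at the product end of the path. The calculation yields a -18.0 kcal/mol reaction energy between the minima at the two ends of the path, in electronic energy at B3LYP-D3(BJ)/def2-SVP in the gas phase.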